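How far has the step `CO[C:4](C)=[C:2]=O.C[CH:5]=[O:8]>>CO[C@@:4]1(C)[C:2](=O)[O:8][C@@H:5]1C` come at its saddle point, and where does that place it among the steps of its class?

C4-C5 and C2-O8 are the two bonds to be made. Neither exists in the reactants, and each joins an atom of one molecule to an atom of the other. Nothing has to be broken outright. C4-C2 drops to a single bond, and C5-O8 drops to a single bond. The two reactants are `COC(C)=C=O` and `CC=O`, and the product is `CO[C@@]1(C)C(=O)O[C@@H]1C`. The step drawn here, read from left to right, is a [2+2] cycloaddition of a ketene with a carbonyl compound to a beta-lactone.

The ketene brings the bonded pair C4 and C2, and the aldehyde brings the bonded pair C5 and O8. In the ketene, C2 is the middle carbon of the cumulated chain: it has a double bond to C4 and a double bond to an oxygen atom that carries no label, and it bears no other group. C4 is the other end of that chain and bears two groups, a methoxy group and a methyl group, so it has no hydrogen. In the aldehyde, C5 is the carbonyl carbon and bears a methyl group and one hydrogen. O8 is its carbonyl oxygen and is bonded to C5 alone. None of the three structures carries a formal charge.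

Following the new connections, the atoms run from C4 to C5, on to O8, on to C2 and back to C4. The product therefore has a four-membered ring of three carbons and one oxygen. C2 keeps its unlabelled oxygen as the carbonyl group of the lactone, and it is now single-bonded to C4 and to O8. C4 now has four single bonds: to the methoxy group, the methyl group, C2 and C5. C5 carries its methyl group and its hydrogen, and it is bonded to C4 and O8. The methoxy and methyl groups on C4 thus stand next to the methyl group and hydrogen on C5. Both C4 and C5 are stereocentres in the product, and the drawing fixes the configuration at each.

At B3LYP-D3(BJ)/def2-SVP in the gas phase: electronic energies, counted from the complex of the two partners; a bond's progress is the share made of its change in Wiberg bond order between the path's two ends. The step has a barrier of 17.1 kcal/mol and a reaction energy of -35.3 kcal/mol. The saddle point has C4-C5 at 2.56 Å (bond order 0.18) and C2-O8 at 1.82 Å (bond order 0.41). 28%: so far, on the mean, the two forming bonds have come at the saddle point; over 342 steps of the class, computed alike, the median is 34%, and the middle eight tenths run from 29% to 41%: this step lies at the lower edge of that span, within a point of its end. Cut in two at their median reaction energy, -30.7 kcal/mol, these steps part so: the more downhill half has its saddle points at a median of 32%, the other half at 36%: 4 points apart, the more downhill half the less far along, but step by step the tie is weak (a correlation of +0.33 between reaction energy and progress; under +0.50): in this class the two halves do not part clearly; this step is of the more downhill half. Beside two other classes computed alike, from the most downhill on, each with its median reaction energy and the median of how far the bonds have come at its saddle points: a 1,3-dipolar cycloaddition of a diazo compound to an alkyne, 233 steps: -44.0 kcal/mol, 27%; this step's class, 342 steps: -30.7 kcal/mol, 34%; a [1,5]-sigmatropic shift of a silyl group around a cyclopentadiene ring, 152 steps: +1.4 kcal/mol, 51%. On a next step of this step's class allow for 7 points to either side of the class's median: eight of ten or more of its steps lie within that.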